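Notes on one step, for later. The forecaster had the structures and the bonds that change, but no number of the calculation.

The step as drawn: `C(=O)(c1n[c:5]([Cl:1])c(OC)nc1N)N=C(N)N.[c:9]1([O-:3])ccccc1>>c1ccc[c:9](c1)[O:3][c:5]1c(nc(N)c(n1)C(N=C(N)N)=O)OC.[Cl-:1]`

As drawn, the step is an attack by an anion on a halogen-bearing aromatic carbon.

C5 is a ring carbon bearing Cl1, and O3 is the phenoxide oxygen on C9. C5-O3 forms and C5-Cl1 breaks. In the product O3 is bonded to both C5 and C9, and chloride stands alone.

The forecaster reasoned that the ring nitrogen next to C5 could accept negative charge. It thought the amino and methoxy groups would push electrons in and leave the ring rather electron-rich. The forecaster judged phenoxide a delocalized, fairly weak nucleophile. In the gas phase the bare anion should gain from ion-dipole attraction and from contacts with the amino and guanidine hydrogens. The large substrate should also polarize well around the charge. The forecaster concluded that the electronic energy of the transition state would lie only modestly above the separated partners. Joining two molecules should then add a free energy cost on top of that, and the forecaster built its barrier from these two items.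

For the geometry, the forecaster argued that the donor-rich ring and the weak nucleophile would give a transition state with C5-O3 well formed. It reasoned that the ring would resist taking up charge, so chloride departure should be coupled to the attack. C5-Cl1 should then be clearly stretched.

Now the calculation.

Energies and structures were produced by OrbMol v2, a neural network potential.

The measure is gas-phase free energy (Grimme's treatment of low modes, 298 K, 1 atm), from the isolated molecules.

The step comes out with a 19.8 kcal/mol barrier. The path was traced from a single initial conformer.

The blind forecast of 17.0 kcal/mol for the barrier turned out 2.8 kcal/mol too low.

For the two sides of the equation, the computation shows a reaction energy that comes to -14.4 kcal/mol between the separate, relaxed molecules of both sides.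

Next, the bonds. GFN2-xTB provided the Wiberg bond orders and the charges.

The saddle point has C5-O3 with a bond order of 0.72 at the transition state and C5-Cl1 with a bond order of 0.68, and beside them stands C9-O3 with a bond order of 1.08.

Now the lengths, chlorine first. The optimised reactant has a C5-Cl1 length of 1.74 Å at the path's start. The saddle point shows C5-Cl1 at 1.94 Å in the transition state.

The forecast of 2.05 Å for C5-Cl1 came out 0.11 Å too long.

Over to the oxygen. The optimised product has C5-O3 at 1.37 Å at the product end of the path. The saddle point shows C5-O3 at 1.58 Å in the transition state.

The guess of 1.85 Å for C5-O3 ended up 0.27 Å too long. The potential was built to copy ωB97M-V/def2-TZVPD. One shift fitted to DFT on like steps lowered the energy of the saddle point by three tenths of a kcal/mol. A hydrogen bond that is not drawn joins a hydrogen on nitrogen of the substrate to O3 at the start.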